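Read the groups at the reacting atoms straight off the drawing: `O=C[C:9]([CH:1]=[CH2:3])=[CH2:4].C[C:7](c1ccccc1)=[S:5]>>C[C@:7]1(c2ccccc2)[CH2:4][C:9](C=O)=[CH:1][CH2:3][S:5]1`. As drawn, from left to right, this step is a hetero-Diels-Alder reaction of a diene with a thiocarbonyl compound.

What do you have on the diene side? In `[CH2:3]=[CH:1][C:9](=[CH2:4])C=O` you find a chain of four carbons, C4, C9, C1 and C3, with double bonds at C4-C9 and C1-C3. Which group sits near the reacting ends? C9 carries an aldehyde group, and C9 is the direct neighbour of C4. The ends of the chain, C4 and C3, are both methylene ends, and C1, the neighbour of C3, bears hydrogen as its one substituent.

And the partner? In `C[C:7](=[S:5])c1ccccc1` you see the double bond C7-S5. C7 bears a methyl group and a phenyl group, while S5 has no neighbour apart from C7.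

Which bonds must form? There are two. C4-C7 forms between the methylene end beside the aldehyde-bearing carbon and the thiocarbonyl carbon. C3-S5 forms between the other methylene end and the sulfur.

What happens to the bonds already there? C4-C9 drops to a single bond, C1-C3 drops to a single bond, and C7-S5 drops to a single bond. C9-C1 rises to a double bond.

What is new in `C[C@:7]1(c2ccccc2)[CH2:4][C:9](C=O)=[CH:1][CH2:3][S:5]1`? It has a six-membered ring of five carbons and one sulfur. C7 now bears four different substituents, and its configuration is drawn. S5 now has two carbon neighbours.

The class here is one where two molecules meet at the saddle point; the barriers stand above the separated molecules, and B3LYP-D3(BJ)/def2-SVP supplied energies, geometries and harmonic frequencies, for ideal gases at 298.15 K, 1 atm each. The path computed for this step runs through the exo saddle point. The Gibbs free energy of activation is the electronic barrier plus the changes in zero-point energy and thermal enthalpy, plus the entropy term, which is minus the temperature times the change in entropy. This step has an electronic barrier of 5.1 kcal/mol; in free energy it stands at 19.6 kcal/mol: a correction of +14.5 kcal/mol. The entropy term alone comes to +13.9 kcal/mol: at the saddle point two molecules move as one unit, and free motion has turned into vibration. The corrections of 148 counted steps of the class have a median of +14.7 kcal/mol; four fifths lie from +13.8 kcal/mol to +15.8 kcal/mol; the step told here lies inside that range. A margin of 1.1 kcal/mol around the electronic barrier plus 14.7 kcal/mol took in at least four in five of these steps: keep it for a further step. For this step the sum is 19.8 kcal/mol, the computed barrier 19.6 kcal/mol: a gap of 0.2 kcal/mol, inside the margin.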